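Let us begin with the bonds. In the drawing `C1C[N+:3]([O-:6])=[CH:4]C1.FC(F)(F)[N:7]=[CH2:8]>>FC(F)(F)[N:7]1[O:6][N:3]2CCC[C@H:4]2[CH2:8]1` you have to make C4-C8 and O6-N7. C4-N3 drops to a single bond, and C8-N7 drops to a single bond.

Look at the partners. `C1C[N+:3]([O-:6])=[CH:4]C1` is a five-membered ring, and its atoms C4, N3 and O6 form the dipole. `FC(F)(F)[N:7]=[CH2:8]` is the imine, with the trifluoromethyl group on N7. Is this the one way the two can meet? The imine can also add the other way round, as in `C1C[N+:3]([O-:6])=[CH:4]C1.FC(F)(F)[N:7]=[CH2:8]>>FC(F)(F)[N:7]1[C@H:4]2CCC[N:3]2[O:6][CH2:8]1`: there C4-N7 and O6-C8 form. Each way round comes with an exo and an endo shape. That makes four paths, and you call them by name: the exo carbon to dipole carbon path, the exo carbon to dipole oxygen path, the endo carbon to dipole oxygen path and the endo carbon to dipole carbon path. For the endo carbon to dipole carbon path and for the exo carbon to dipole carbon path alike: this way round is one of two ways in which these two partners could add; calculation alone does not settle which way such partners take in an experiment. The two paths to the dipole carbon end in `FC(F)(F)N1C[C@@H]2CCCN2O1`, and the exo and endo paths to the dipole oxygen end in `FC(F)(F)N1CON2CCC[C@@H]21` and `FC(F)(F)N1CON2CCC[C@H]21`. These last two are mirror images, and the hand drawn is arbitrary: each path gives both enantiomers of its product.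

What is open, then? Does the way round change the barrier? Does exo against endo change it? And what at the transition states goes with the barrier?

Go to the transition states now. For what comes next, the charges are IAO charges and the bond orders are of Wiberg's kind, in the IAO basis, at B3LYP-D3(BJ)/def2-SVP. How far have the new bonds come on the exo carbon to dipole carbon path? On average the two forming bonds stand at 47% of their change in bond order at the transition state of the exo carbon to dipole carbon path. Which of C4-C8 and O6-N7 has come further? At the transition state of the exo carbon to dipole carbon path, C4-C8 is further along than O6-N7. Turn to the exo carbon to dipole oxygen path, where C4-N7 and O6-C8 are the new bonds. On average the two forming bonds stand at 43% of their change in bond order at the transition state of the exo carbon to dipole oxygen path, and O6-C8 is further along than C4-N7 at the transition state of the exo carbon to dipole oxygen path. The endo carbon to dipole oxygen path makes C4-N7 and O6-C8 as well. On average the two forming bonds stand at 46% of their change in bond order at the transition state of the endo carbon to dipole oxygen path, and O6-C8 is further along than C4-N7 at the transition state of the endo carbon to dipole oxygen path. On the endo carbon to dipole carbon path you are back with C4-C8 and O6-N7. On average the two forming bonds stand at 50% of their change in bond order at the transition state of the endo carbon to dipole carbon path, and at the transition state of the endo carbon to dipole carbon path, C4-C8 is further along than O6-N7.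

How high are the barriers, then? For the energies, energies are given in electronic energy at ωB97M-V/def2-TZVP//B3LYP-D3(BJ)/def2-SVP in the gas phase, unless something else is named, and a barrier is counted from the separated molecules. Side by side, in rising order of the barrier in electronic energy above the separated molecules at ωB97M-V/def2-TZVP//B3LYP-D3(BJ)/def2-SVP in the gas phase: the endo carbon to dipole oxygen path, -1.0 kcal/mol, and the exo carbon to dipole oxygen path, -0.7 kcal/mol, about the same; the exo carbon to dipole carbon path, 14.7 kcal/mol, and the endo carbon to dipole carbon path, 15.6 kcal/mol, about the same. Stay with the two paths to the dipole oxygen for a moment: the barrier in electronic energy above the separated molecules at ωB97M-V/def2-TZVP//B3LYP-D3(BJ)/def2-SVP in the gas phase of the endo carbon to dipole oxygen path and that of the exo carbon to dipole oxygen path lie 0.3 kcal/mol apart, which counts as about the same. The endo carbon to dipole oxygen path and the exo carbon to dipole oxygen path lie too close to name a winner. Now set the endo carbon to dipole oxygen path beside the two paths to the dipole carbon: the barrier in electronic energy above the separated molecules at ωB97M-V/def2-TZVP//B3LYP-D3(BJ)/def2-SVP in the gas phase of the endo carbon to dipole oxygen path lies 15.7 kcal/mol below that of the exo carbon to dipole carbon path, and the barrier in electronic energy above the separated molecules at ωB97M-V/def2-TZVP//B3LYP-D3(BJ)/def2-SVP in the gas phase of the endo carbon to dipole oxygen path lies 16.6 kcal/mol below that of the endo carbon to dipole carbon path.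

What differs between the transition states? Where along the path do they stand? The transition state is central in all four paths. How even is the progress of the two new bonds on each path? In rising order of the synchronicity at the transition state: the endo carbon to dipole carbon path, 0.58; the exo carbon to dipole carbon path, 0.64, and the endo carbon to dipole oxygen path, 0.65, and the exo carbon to dipole oxygen path, 0.66, about the same.

Look at the imine atoms. The exo carbon to dipole carbon path shows a charge of -0.36 e on N7 at the transition state of the exo carbon to dipole carbon path and a charge of -0.14 e on C8. The exo carbon to dipole oxygen path shows a charge of -0.45 e on N7 at the transition state of the exo carbon to dipole oxygen path and a charge of -0.01 e on C8.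

On the dipole, take C4. In rising order of the charge on C4 at the transition state: the endo carbon to dipole carbon path, -0.04 e, and the exo carbon to dipole carbon path, -0.04 e, about the same; the endo carbon to dipole oxygen path, 0.05 e, and the exo carbon to dipole oxygen path, 0.05 e, about the same. Does the charge on C4 at the transition state go along with the barrier here? Among the four paths, in every pair that differs in both, the lower barrier in electronic energy above the separated molecules at ωB97M-V/def2-TZVP//B3LYP-D3(BJ)/def2-SVP in the gas phase goes with the more positive charge on C4 at the transition state. Next comes O6. In rising order of the charge on O6 at the transition state: the exo carbon to dipole oxygen path, -0.37 e, and the endo carbon to dipole oxygen path, -0.36 e, about the same; the exo carbon to dipole carbon path, -0.30 e, and the endo carbon to dipole carbon path, -0.29 e, about the same. Does the charge on O6 at the transition state go along with the barrier here? Among the four paths, in every pair that differs in both, the lower barrier in electronic energy above the separated molecules at ωB97M-V/def2-TZVP//B3LYP-D3(BJ)/def2-SVP in the gas phase goes with the more negative charge on O6 at the transition state. Now the reaction energies. In rising order of the reaction energy in electronic energy between the separate, relaxed molecules of the two sides at ωB97M-V/def2-TZVP//B3LYP-D3(BJ)/def2-SVP in the gas phase: the exo carbon to dipole oxygen path, -31.0 kcal/mol, and the endo carbon to dipole oxygen path, -30.9 kcal/mol, about the same; the exo carbon to dipole carbon path, -0.5 kcal/mol, and the endo carbon to dipole carbon path, 0.4 kcal/mol, about the same. The small gap between the mirror-image products of the paths to the dipole oxygen can only come from the conformers computed. Does the reaction energy go along with the barrier here? Among the four paths, in every pair that differs in both, the lower barrier in electronic energy above the separated molecules at ωB97M-V/def2-TZVP//B3LYP-D3(BJ)/def2-SVP in the gas phase goes with the lower reaction energy between the separate, relaxed molecules of the two sides.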